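`C[CH:1](O)[C:4](C)(N)[NH:8][CH:6](C)C`

As drawn, the carbon C1 of `C[CH:1](O)[C:4](C)(N)[NH:8][CH:6](C)C` carries a hydroxyl group, a methyl group and one hydrogen, and its neighbour C4 carries a methyl group, an amino group and the nitrogen N8. N8 holds one hydrogen of its own and links C4 to C6, the carbon of an isopropyl group that bears two methyl groups and the hydrogen H6. The step as a whole is `C[CH:1](O)[C:4](C)(N)[NH:8][CH:6](C)C>>C[C:6](C)=[NH+:8][C-:4](C)N.C[CH2:1]O`. A class means here the same pattern of bonds that form, break or change their order, between the same elements; its members are steps of two public data sets, computed anew.

One molecule gives two in this step. C1 and C6 are not bonded to each other in the reactant, and C4 and N8 lie between them in the chain. C4-C1 breaks, and this cuts the carbon skeleton at one place. C6-H6 breaks, and C1-H6 forms: H6 leaves the isopropyl carbon C6 and arrives on C1. The hydroxyl group stays on C1 and the amino group stays on C4, and the drawing shows no change at either of them. C1 now bears the former H6 where C4 stood, beside its hydroxyl and methyl groups, and this fragment is ethanol, `CCO`. In the other fragment, `C[C:6](C)=[NH+:8][C-:4](C)N`, a double bond joins C6 to N8, N8 bears a positive formal charge, and C4, left with its methyl group, its amino group and N8, bears a negative formal charge. The reactant carries no formal charge as drawn, and the two charges of this fragment sit on neighbouring atoms. C4 and N8 are linked by a single bond on both sides of the arrow as drawn.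

Gas phase, electronic energies, barriers from the minimum at the reactant end of the path; the geometries come from B3LYP-D3(BJ)/def2-SVP. 79.9 kcal/mol at M06-2X/def2-TZVP, 80.7 kcal/mol at ωB97M-V/def2-TZVP: this step's barrier moves by +0.8 kcal/mol between the two. Among the 79 steps of its class computed alike the median move is +0.4 kcal/mol; between -0.1 kcal/mol and +0.8 kcal/mol lie eight of ten: this step lies at the upper edge of that span. Between M06-2X/def2-TZVP and ωB97M-V/def2-TZVP the class's median move is small, +0.4 kcal/mol: on a next step of this class computed alike it is the allowance that counts: 0.5 kcal/mol around the barrier at M06-2X/def2-TZVP with the median added, as in eight of ten or more of these steps. On this step itself 79.9 kcal/mol with the median added gives 80.3 kcal/mol, 0.4 kcal/mol from the 80.7 kcal/mol at ωB97M-V/def2-TZVP: within that allowance; with nothing added the two barriers lie 0.8 kcal/mol apart; this step is itself among the 79 steps counted.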